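Look at what is drawn here: `CC/[CH:5]=[N+:8](/C)[CH2-:6].C1COC([C:2]#[CH:1])O1>>CC[C@@H:5]1[N:8](C)[CH2:6][CH:1]=[C:2]1C1OCCO1`. You see C5 carrying an ethyl group and joined by a double bond to N8, which carries a methyl group. On the other side of N8 sits C6, a bare methylene end. The partner is a terminal alkyne: C1 bears only its hydrogen, and C2 bears a cyclic acetal. Now change one group, and you have `C/[N+:8]([CH2-:6])=[CH:5]/[C:4](C)=O.C1COC([C:2]#[CH:1])O1>>C[N:8]1[CH2:6][CH:1]=[C:2](C2OCCO2)[C@@H:5]1[C:4](C)=O`. The ethyl group on C5 has become an acetyl group, with its carbonyl carbon C4 joined to C5. Where does the change sit? It sits directly on an atom that gains a bond. C5-C2 and C6-C1 both form, and a ring of five atoms closes.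

What would you forecast from these structures alone? The forecaster reasoned that the ethyl group would push the filled orbital of the ylide upward and leave its negative charge no extra sink. It expected the acetyl group to spread that charge onto the carbonyl oxygen and to lower the filled orbital. It thought that this would weaken the main interaction with the empty orbital of the alkyne. It reasoned that part of the conjugation would be forfeited as C5 pyramidalized on the way to the transition state. The forecaster concluded that the ethyl member would have the lower barrier, and it guessed a size for the gap between the two.

What follows is electronic energy at ωB97M-V/def2-TZVP on geometries from B3LYP-D3(BJ)/def2-SVP in the gas phase, with each barrier counted from the complex of the two partners, wherever nothing else is named. On the direction of the effect, the blind forecast that the ethyl member would have the lower barrier holds: the barrier in electronic energy above the complex of the two partners at ωB97M-V/def2-TZVP//B3LYP-D3(BJ)/def2-SVP in the gas phase for the ethyl member, 3.7 kcal/mol, is lower than that for the acetyl member, 9.9 kcal/mol. The blind forecast of 3.0 kcal/mol for the gap by which the ethyl member would lie below the other, both barriers taken in electronic energy above the complex of the two partners at ωB97M-V/def2-TZVP//B3LYP-D3(BJ)/def2-SVP in the gas phase, came out 3.2 kcal/mol too small. What does the swap on C5 do to the barrier? In the calculation, the barrier in electronic energy above the complex of the two partners at ωB97M-V/def2-TZVP//B3LYP-D3(BJ)/def2-SVP in the gas phase of the ethyl member lies 6.2 kcal/mol below that of the acetyl member.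

Now look inside the two transition states. A word on the quantities you meet from here on: charges are IAO charges and bond orders are Wiberg bond orders in the IAO basis, at B3LYP-D3(BJ)/def2-SVP. The group sits on C5. That sends you to C5-C2. The optimised structures show that the two members are about the same in the C5-C2 distance, the charge on C2 and the charge on C1, all at the transition state. And the other new bond, C6-C1? C6-C1 at the transition state of the ethyl member, 2.53 Å, is longer than that bond at the transition state of the acetyl member, 2.33 Å. Within the ethyl member, C5-C2 at the transition state of the ethyl member, 2.52 Å, and C6-C1, 2.53 Å, are about the same, and at the transition state of the ethyl member, C6-C1 and C5-C2 are about equally far along. Within the acetyl member, C6-C1 at the transition state of the acetyl member, 2.33 Å, is shorter than C5-C2, 2.54 Å.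

Where do the two transition states stand on the path? The transition state is early in both members. And where does the step end? The reaction energy in electronic energy between the minima at the two ends of the path at ωB97M-V/def2-TZVP//B3LYP-D3(BJ)/def2-SVP in the gas phase for the ethyl member, -83.7 kcal/mol, is lower than that for the acetyl member, -65.3 kcal/mol.

Now the two ends of the ylide, each of which takes a new bond. The charge on C5 at the transition state of the acetyl member, -0.19 e, is more negative than that at the transition state of the ethyl member, -0.13 e. At the methylene end, the charge on C6 at the transition state of the acetyl member, -0.21 e, is more positive than that at the transition state of the ethyl member, -0.32 e. Does the charge on C6 go with the barrier in this pair?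

In this pair the lower barrier in electronic energy above the complex of the two partners at ωB97M-V/def2-TZVP//B3LYP-D3(BJ)/def2-SVP in the gas phase goes with the more negative charge on C6 at the transition state.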